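The step as drawn is `C=[C:5](O)[NH:3][C-:9]=[NH2+:1]>>[H]/[N:3]=[C:9](\[C:5](=C)O)[NH2:1]`. On the left, C5 carries a hydroxyl group and a methylene end through a double bond, and it is joined to N3. N3 holds one hydrogen and links C5 to C9. C9 carries the formal negative charge and stands in a double bond to N1, which holds two hydrogens and the formal positive charge.

On the right, C5 sits on C9, with its hydroxyl group and methylene end still in place. N3 keeps its hydrogen, N1 keeps its two, and neither formal charge remains. So C5 has to leave N3 and land on C9. C9-C5 forms and C5-N3 breaks in this step, while C9-N1 drops to a single bond and C9-N3 rises to a double bond. At the saddle point, three of the four labelled atoms form a ring, and a bond that changes lies outside it.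

The saddle point and the minima on both sides were optimised at B3LYP-D3(BJ)/def2-SVP in gas phase. Every other level here is a single point on those geometries, an energy taken with no new optimisation.

Anyone planning around this move has plain questions. How much energy does it take to carry C5 across? How much comes out at the end? And how far do those figures differ from level to level?

One note before the figures: what follows is electronic energy at B3LYP-D3(BJ)/def2-SVP in the gas phase wherever nothing else is named, with each barrier counted from the minimum at the reactant end of the path. The move of C5 from N3 to C9 faces a barrier in electronic energy above the minimum at the reactant end of the path at B3LYP-D3(BJ)/def2-SVP in the gas phase that comes to 52.5 kcal/mol. The first single point has a barrier in electronic energy above the minimum at the reactant end of the path at B3LYP/def2-SVP//B3LYP-D3(BJ)/def2-SVP in the gas phase that comes to 52.0 kcal/mol. Next comes a barrier in electronic energy above the minimum at the reactant end of the path at M06-2X/def2-TZVP//B3LYP-D3(BJ)/def2-SVP in the gas phase that comes to 52.6 kcal/mol. The last single point gives a barrier in electronic energy above the minimum at the reactant end of the path at ωB97M-V/def2-TZVP//B3LYP-D3(BJ)/def2-SVP in the gas phase that comes to 54.2 kcal/mol.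

How far apart do the two ends of the path lie? The calculation sets the step at a reaction energy in electronic energy between the minima at the two ends of the path at B3LYP-D3(BJ)/def2-SVP in the gas phase that comes to -28.1 kcal/mol. The first single point has a reaction energy in electronic energy between the minima at the two ends of the path at B3LYP/def2-SVP//B3LYP-D3(BJ)/def2-SVP in the gas phase that comes to -28.0 kcal/mol. Next comes a reaction energy in electronic energy between the minima at the two ends of the path at M06-2X/def2-TZVP//B3LYP-D3(BJ)/def2-SVP in the gas phase that comes to -28.1 kcal/mol. The last single point gives a reaction energy in electronic energy between the minima at the two ends of the path at ωB97M-V/def2-TZVP//B3LYP-D3(BJ)/def2-SVP in the gas phase that comes to -27.7 kcal/mol.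

Now each barrier against the one from the level of the geometries, beginning with the dispersion term. At B3LYP-D3(BJ)/def2-SVP, in electronic energy, the D3(BJ) dispersion term moves the barrier, counted from the minimum at the reactant end of the path, by 0.4 kcal/mol, which counts as about the same. How far does the next single point stand from that number? Set against B3LYP-D3(BJ)/def2-SVP, M06-2X/def2-TZVP//B3LYP-D3(BJ)/def2-SVP moves the barrier, counted from the minimum at the reactant end of the path, by 0.1 kcal/mol, which counts as about the same, both in electronic energy in the gas phase. And the last one? Set against B3LYP-D3(BJ)/def2-SVP, ωB97M-V/def2-TZVP//B3LYP-D3(BJ)/def2-SVP raises the barrier, counted from the minimum at the reactant end of the path, by 1.7 kcal/mol, both in electronic energy in the gas phase.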